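A: Let us read the reactant, `C=C1[CH-:1][C:8](=[CH2:2])[N+:3]1(C)C`, as it is drawn. It is a ring of four atoms. N3 is an ammonium nitrogen that carries two methyl groups and the positive formal charge. C1 is a ring carbon with one hydrogen and the negative formal charge.

B: And between them?

A: C8, bonded to both N3 and C1, with the exocyclic methylene C2 on it by a double bond. The fourth ring atom is a carbon that also bears an exocyclic methylene group, and it too joins C1 to N3.

B: The product is `C=C([CH:1]=[C:8]=[CH2:2])[N:3](C)C`. What has to happen to the ring?

A: N3-C8 breaks, so the ring opens. N3 keeps its two methyl groups and its bond to the other ring carbon, and it is drawn neutral, as a dimethylamino group. C1-C8 rises to a double bond. C8 then stands in the middle of two cumulated double bonds, with C2 as the terminal methylene.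

B: So one bond is cut, and the formal charges on C1 and N3 disappear from the drawing. My questions are these. How long is N3-C8 at the start of the stretch in which the bonds change, and what does the energy stand at there? Where on that stretch does the transition state lie? How high is the barrier? And where do the atoms stand at the end?

A: Two conventions come with the numbers. For the bonds, the bond orders are of Wiberg's kind, in the IAO basis. For the energies, what follows is electronic energy at B3LYP-D3(BJ)/def2-SVP in the gas phase wherever nothing else is named, with each barrier counted from the minimum at the reactant end of the path.

B: Begin at the reactant end, with the ring bond from nitrogen to C8.

A: The calculation gives this for the ring bond: 1% into the stretch of the path in which the bonds change, the electronic energy at B3LYP-D3(BJ)/def2-SVP in the gas phase stands at 3.4 kcal/mol above the minimum at the reactant end of the path; N3-C8 is 1.61 Å long (bond order 0.82).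

B: Now the saddle point. Where is it found on that stretch?

A: According to the calculation, the transition state lies at 36% of the stretch of the path in which the bonds change. As for its character, judged by how far the bond changes have come, the transition state is central.

B: And the bond itself, where is its midpoint of change?

A: By the computed bond orders, N3-C8 reaches half of its change at 43% of the stretch of the path in which the bonds change.

B: Does the change come in separate phases?

A: The calculation finds that along the path the bonds change in one stage.

B: How high is the top?

A: The path's own level gives a 10.0 kcal/mol barrier in electronic energy above the minimum at the reactant end of the path at B3LYP-D3(BJ)/def2-SVP in the gas phase. A single point on the same geometries gives a 12.3 kcal/mol barrier in electronic energy above the minimum at the reactant end of the path at ωB97M-V/def2-TZVP//B3LYP-D3(BJ)/def2-SVP in the gas phase.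

B: Then go to the product end, and look again at the distance between the dimethylamino nitrogen and the central carbon of the cumulated unit.

A: At the far end of the calculated path, 100% into the stretch of the path in which the bonds change, the electronic energy at B3LYP-D3(BJ)/def2-SVP in the gas phase stands at -7.3 kcal/mol above the minimum at the reactant end of the path; N3-C8 is 2.34 Å long (bond order 0.05).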